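In `CC(C)Oc1ccc[c:9]([O:6][C:4](C)=[S:7])c1>>CC(C)Oc1ccc[c:9]([S:7][C:4](C)=[O:6])c1`, C4 carries a methyl group, a double bond to S7 and a single bond to O6, and O6 links it to the ring carbon C9. The step drawn here, read from left to right, is a 1,3 shift of an aryl group from oxygen to sulfur in O-aryl thiono compounds. One molecule is drawn on each side, and the two are isomers. The reactant `C[C:4](=[S:7])[O:6][c:9]1cccc(OC(C)C)c1` is a thiono ester of acetic acid with the aryl ring on oxygen. Both ring positions beside C9 carry hydrogen, and the isopropoxy group stands meta to C9, with one ring carbon between them. S7 has no bond to the ring in the reactant; the chain from C9 to S7 runs through O6 and C4. At the ring carbon, C9-S7 forms and C9-O6 breaks. In the unit around C4, C4-S7 drops to a single bond and O6-C4 rises to a double bond. The product `C[C:4](=[O:6])[S:7][c:9]1cccc(OC(C)C)c1` is a thioester of acetic acid: the ring now hangs on S7, and O6 is a carbonyl oxygen on C4. Electronic energies in the gas phase, barriers from the reactant at its lowest located minimum; both levels on geometries from B3LYP-D3(BJ)/def2-SVP. At B3LYP/def2-SVP this step's barrier is 42.5 kcal/mol, at B3LYP-D3(BJ)/def2-SVP 42.1 kcal/mol: a move by -0.4 kcal/mol. In its class 253 steps are computed alike, median move -0.2 kcal/mol; eight of ten moves range from -0.5 kcal/mol to +0.3 kcal/mol: this step lies inside that span. At -0.2 kcal/mol the class's median move adds little, so the allowance matters most; take the barrier at B3LYP/def2-SVP of a next step computed alike and add the median of its class; the barrier at B3LYP-D3(BJ)/def2-SVP should lie within 0.5 kcal/mol of that: it held in eight of ten or more of these steps. With nothing added this step's barrier at B3LYP/def2-SVP lies 0.4 kcal/mol from the one at B3LYP-D3(BJ)/def2-SVP; the class's median brings it to 42.3 kcal/mol, which is 0.2 kcal/mol off: within the allowance. This step is itself among the 253 steps counted.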